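Student: My notes quote several numbers for the barrier of one step; which of them is the barrier?

Tutor: Let us begin with the reactant as drawn, `CC(=O)OC[N+:1](=[CH2:2])[CH-:5]/[CH:3]=[CH:10]\[CH3:8]`. N1 bears a positive formal charge and three groups: the methylene carbon C2, joined to it by a double bond; a methylene carrying the oxygen of the ester group; and C5, which bears a negative formal charge. From C5 a chain runs on through C3 and C10, which share a double bond, to the methyl carbon C8, and H8 is one of the hydrogens of that methyl group.

The whole change is `CC(=O)OC[N+:1](=[CH2:2])[CH-:5]/[CH:3]=[CH:10]\[CH3:8]>>CC(=O)OC[N:1]([CH3:2])/[CH:5]=[CH:3]\[CH:10]=[CH2:8]`. H8 moves from C8 to C2: the H8-C8 bond breaks and the H8-C2 bond forms. In the same step C8-C10 rises to a double bond, C3-C5 rises to a double bond, C10-C3 drops to a single bond and N1-C2 drops to a single bond. C2 ends as a methyl group on a neutral nitrogen.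

The step drawn here, read from left to right, is a [1,6] shift of hydrogen from a methyl group, cis to the dipole on the far carbon of the vinyl group, to the methylene end of a vinyl azomethine ylide, giving an N-methyl-1-aminodiene.

Two questions stand open. How high is the saddle point between these two structures? And how far does that height depend on the kind of energy we count?

Here the level is ωB97M-V/def2-TZVP//B3LYP-D3(BJ)/def2-SVP in the gas phase, energies are told in electronic energy and a barrier is measured from the reactant at its lowest located minimum, save where something else is named. Our starting number is a 6.5 kcal/mol barrier at ωB97M-V/def2-TZVP//B3LYP-D3(BJ)/def2-SVP in the gas phase, in electronic energy, above the reactant at its lowest located minimum.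

Zero-point energy is the next term to bring in. Counting it gives a 5.2 kcal/mol barrier at ωB97M-V/def2-TZVP//B3LYP-D3(BJ)/def2-SVP in the gas phase, in electronic energy with zero-point energy, above the reactant at its lowest located minimum. Going from electronic energy to electronic energy with zero-point energy at B3LYP-D3(BJ)/def2-SVP in the gas phase lowers the barrier, counted from the reactant at its lowest located minimum, by 1.3 kcal/mol.

Then comes the enthalpy. The enthalpy of activation is the difference in enthalpy between the transition state and the reactant, with zero-point and thermal energy added to the electronic energy of each. For this saddle point the calculation has a 4.1 kcal/mol barrier at ωB97M-V/def2-TZVP//B3LYP-D3(BJ)/def2-SVP in the gas phase, in enthalpy, above the reactant at its lowest located minimum. Going from electronic energy to enthalpy at B3LYP-D3(BJ)/def2-SVP in the gas phase lowers the barrier, counted from the reactant at its lowest located minimum, by 2.4 kcal/mol.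

Free energy is the next kind. The harmonic treatment gives a 6.8 kcal/mol barrier at ωB97M-V/def2-TZVP//B3LYP-D3(BJ)/def2-SVP in the gas phase, in free energy (harmonic, 1 atm), above the reactant at its lowest located minimum. Going from electronic energy to free energy (harmonic, 1 atm) at B3LYP-D3(BJ)/def2-SVP in the gas phase moves the barrier, counted from the reactant at its lowest located minimum, by 0.3 kcal/mol: the two values count as about the same.

Low modes can also be handled after Grimme, and that treatment gives a 6.5 kcal/mol barrier at ωB97M-V/def2-TZVP//B3LYP-D3(BJ)/def2-SVP in the gas phase, in free energy (low modes after Grimme, 1 atm), above the reactant at its lowest located minimum. Going from electronic energy to free energy (low modes after Grimme, 1 atm) at B3LYP-D3(BJ)/def2-SVP in the gas phase moves the barrier, counted from the reactant at its lowest located minimum, by 0.0 kcal/mol: the two values count as about the same.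

The last choice is the standard state. Written for the other standard state, the harmonic treatment gives a 6.8 kcal/mol barrier at ωB97M-V/def2-TZVP//B3LYP-D3(BJ)/def2-SVP in the gas phase, in free energy (harmonic, 1 M), above the reactant at its lowest located minimum. The treatment after Grimme, written the same way, gives a 6.5 kcal/mol barrier at ωB97M-V/def2-TZVP//B3LYP-D3(BJ)/def2-SVP in the gas phase, in free energy (low modes after Grimme, 1 M), above the reactant at its lowest located minimum.

Every value here belongs to one saddle point, and each carries its own kind of energy. Where does the step lead?

The step has a reaction energy of -30.5 kcal/mol at ωB97M-V/def2-TZVP//B3LYP-D3(BJ)/def2-SVP in the gas phase, in electronic energy, between the minima at the two ends of the path. It also has a reaction energy of -26.0 kcal/mol at B3LYP-D3(BJ)/def2-SVP in the gas phase, in electronic energy, between the minima at the two ends of the path.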